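The bonds to be made in `Clc1ccccc1[C:8]#[N+:2][S-:3].FC(F)(F)[C:1]#[CH:4]>>FC(F)(F)[c:1]1[c:8](-c2ccccc2Cl)[n:2][s:3][cH:4]1` are C8-C1 and S3-C4. Two bonds form, and no bond of the drawn reactants breaks. The first reactant, `[S-:3][N+:2]#[C:8]c1ccccc1Cl`, carries a chain of three atoms, C8, N2 and S3. C8 is triply bonded to N2, N2 bears a formal positive charge, and S3, the terminal atom of the chain, bears a formal negative charge. C8 also carries a benzene ring with a chlorine on the ring carbon next to the point of attachment. The second reactant, `[CH:4]#[C:1]C(F)(F)F`, holds a triple bond between C1 and C4. C1 carries the trifluoromethyl group and C4 carries the hydrogen. The two ends of the chain, C8 and S3, are the atoms that take up the two carbons of this triple bond. As drawn, C8 is joined to C1 and S3 to C4, so the carbon with the chlorophenyl group and the carbon with the trifluoromethyl group become neighbours in the product. The product, `FC(F)(F)[c:1]1[cH:4][s:3][n:2][c:8]1-c1ccccc1Cl`, is a five-membered ring of three carbons, one nitrogen and one sulfur. Read round the ring, the atoms run C1, C8, N2, S3, C4 and back to C1. C8-N2 and C1-C4 are drawn as triple bonds in the reactants and stand as ring bonds in the product. The product is drawn with no formal charge on N2 or S3. The chlorophenyl group stays on C8, the trifluoromethyl group stays on C1, and the hydrogen stays on C4.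

No structure was relaxed in a solvent: each number there rests on single points at the gas-phase geometries and is set against the gas phase; energies are electronic, at B3LYP-D3(BJ)/def2-SVP, the barrier counted from the complex of the two partners; 0.5 kcal/mol or less counts as about the same. The calculation gives a barrier of 12.2 kcal/mol in the gas phase for this ring closure. In acetonitrile the conductor-like model raises the barrier by 0.2 kcal/mol and SMD raises it by 0.3 kcal/mol: both count as about the same as in the gas phase. In toluene the conductor-like model raises the barrier by 0.1 kcal/mol and SMD raises it by 0.4 kcal/mol: both count as about the same as in the gas phase. Between the two solvents in the conductor-like model the barrier differs by 0.1 kcal/mol, which counts as about the same. The charges are IAO charges. The labelled atoms are C1 and C4 of the triple bond and C8, N2 and S3 of the chain; at them C8-C1 and S3-C4 form, and C8-N2 and C1-C4 pass from drawn triple bonds to ring bonds. Signs aside, the labelled atoms bear 0.11 e more charge at the transition state than at the reactant end of the path. Of every 100 steps computed alike whose labelled atoms bear over 0.10 e more charge, signs aside, at the transition state, acetonitrile in the conductor-like model lowers the barrier in 64, leaves it about the same in 20 and raises it in 16: this step is one of the 20 with about the same barrier; in SMD acetonitrile leaves this step's barrier about the same.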